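`[CH:2]#[N+:6][O-:3].C[C:9]1=[CH:7]C1`

Look at what stays the same before you look at what changes. In both reactions the ring partner is `C[C:9]1=[CH:7]C1`, a three-membered ring with a methyl group on C9 and a hydrogen on C7. In both, the other partner is a chain of three atoms, C2, N6 and O3, drawn with a positive nitrogen and a negative oxygen. The bonds that change carry the same labels too. C2-C7 forms, O3-C9 forms, and the reacting atoms make a ring of five at the transition state. The hydrogen member reads `[CH:2]#[N+:6][O-:3].C[C:9]1=[CH:7]C1>>C[C@:9]12C[C@H:7]1[CH:2]=[N:6][O:3]2`.

What is changed, then? One group, the one on C2. In the hydrogen member the three-atom partner is `[CH:2]#[N+:6][O-:3]`, and in the bromo member it is `Br[C:2]#[N+:6][O-:3]`. Where does that group sit? Directly on an atom that takes up a new bond, and at the other end of the chain from O3.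

That leaves you with plain questions. How high is each barrier? How long are the new bonds at each transition state? Where does each step end?

Before any energy comes in, you need the convention: unless something else is named, an energy here is an electronic energy at ωB97M-V/def2-TZVP on geometries from B3LYP-D3(BJ)/def2-SVP in the gas phase, and a barrier is counted from the separated molecules. Now to the two barriers, where the calculation finds that from the hydrogen member to the bromo member the barrier in electronic energy above the separated molecules at ωB97M-V/def2-TZVP//B3LYP-D3(BJ)/def2-SVP in the gas phase goes down by 3.8 kcal/mol, from 11.4 kcal/mol to 7.6 kcal/mol.

Turn to the transition states. On their place along the path, the transition state is early in both members. The bromine stands on C2. The bond to ask about next is C2-C7. In the optimised structures, C2-C7 at the transition state of the hydrogen member, 2.27 Å, is shorter than that bond at the transition state of the bromo member, 2.34 Å.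

What about the other new bond, O3-C9, and the charges on the four atoms that join up? A word on the bookkeeping: the bond orders are of Wiberg's kind, in the IAO basis and the charges are IAO charges, at B3LYP-D3(BJ)/def2-SVP. With that in hand, the two members are about the same in the O3-C9 distance, the charge on C2, the charge on O3, the charge on C7 and the charge on C9, all at the transition state. That is the finding for those five quantities, and you read nothing further into them.

Where does each step end? The two products, `C[C@:9]12C[C@H:7]1[CH:2]=[N:6][O:3]2` and `C[C@:9]12C[C@H:7]1[C:2](Br)=[N:6][O:3]2`, have the same two fused rings and differ only in the group on C2. For the energies of the two steps, the reaction energy in electronic energy between the separate, relaxed molecules of the two sides at ωB97M-V/def2-TZVP//B3LYP-D3(BJ)/def2-SVP in the gas phase for the hydrogen member, -74.3 kcal/mol, is higher than that for the bromo member, -83.0 kcal/mol.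

You may also want the barriers at the level of the geometries themselves, and there the barrier in electronic energy above the separated molecules at B3LYP-D3(BJ)/def2-SVP in the gas phase for the bromo member, 3.4 kcal/mol, is lower than that for the hydrogen member, 7.3 kcal/mol.

One question is left for this pair. Which C2-C7 distance at the transition state goes with which barrier?

In this pair the lower barrier in electronic energy above the separated molecules at ωB97M-V/def2-TZVP//B3LYP-D3(BJ)/def2-SVP in the gas phase goes with the longer C2-C7 distance at the transition state.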